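Exam question: which bonds change in the step `[CH2:4]=[S+:6][O-:5].CC(=O)c1ccc([C:1]#[CH:8])cc1>>CC(=O)c1ccc([C:1]2=[CH:8][CH2:4][S:6][O:5]2)cc1`, and what barrier does the calculation give for it?

C4-C8 and O5-C1 are the two bonds that must form, and no bond breaks as drawn. C4-S6 drops to a single bond and C8-C1 drops to a double bond. Now the left side, atom by atom. One partner, `[CH2:4]=[S+:6][O-:5]`, is a chain of three heavy atoms: the methylene carbon C4 is double-bonded to S6, and S6 is single-bonded to O5. S6 bears a formal positive charge and O5 a formal negative charge, and the two ends of this chain are C4 and O5. The other partner, `[CH:8]#[C:1]c1ccc(C(C)=O)cc1`, is a terminal alkyne: C8 carries a hydrogen, C1 carries a benzene ring, and that ring bears an acetyl group para to the alkyne.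

The chain adds across the triple bond: C4 goes to the terminal carbon C8, and O5 goes to C1, the carbon that bears the benzene ring. The two new bonds join the ends of the chain to the two alkyne carbons, so a new ring closes: O5, S6, C4, C8 and C1 make up a ring of five atoms in `CC(=O)c1ccc([C:1]2=[CH:8][CH2:4][S:6][O:5]2)cc1`. Inside that ring C1 and C8 stay joined by a double bond, and C4 is now a methylene group singly bonded to C8 and to S6. The drawn product has no formal charges. C8 keeps its hydrogen, C4 keeps its two, and the acetyl group and the benzene ring pass through the step as drawn. At the saddle point the reacting atoms C1, C8, C4, S6 and O5 form a ring of five atoms. What remains is the height of that saddle point.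

No structure was relaxed in a solvent: each number there rests on single points at the gas-phase geometries and is set against the gas phase; energies are electronic, at B3LYP-D3(BJ)/def2-SVP, the barrier counted from the complex of the two partners; 0.5 kcal/mol or less counts as about the same. For this step the calculation finds a barrier of 15.7 kcal/mol in the gas phase. In acetonitrile the conductor-like model lowers the barrier by 0.2 kcal/mol and SMD lowers it by 1.5 kcal/mol: the first counts as about the same as in the gas phase. In toluene the conductor-like model lowers the barrier by 0.1 kcal/mol and SMD lowers it by 1.3 kcal/mol: the first counts as about the same as in the gas phase. Acetonitrile and toluene leave the barrier about where the other does, 0.1 kcal/mol apart, both in the conductor-like model. The charges are IAO charges. The labelled atoms are, as drawn, the alkyne carbons C1 and C8, the methylene carbon C4, and S6 and O5 of the chain; at them C4-C8 and O5-C1 form, C4-S6 drops to a single bond and C8-C1 drops to a double bond. The labelled atoms bear 0.34 e less charge, whatever its sign, at the transition state than at the reactant end of the path. In every 100 steps computed alike whose labelled atoms bear over 0.10 e less charge, signs aside, at the transition state, acetonitrile in the conductor-like model lowers the barrier in 31, raises it in 34 and leaves it about the same in 35: this step belongs to the 35 with about the same barrier; in SMD acetonitrile lowers this step's barrier. B3LYP-D3(BJ)/def2-SVP puts this step's gas-phase barrier too low: on the same geometries ωB97M-V/def2-TZVP gives 23.7 kcal/mol.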